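`C=C/[CH:6]=[N+:7](/C)[O-:8].C[C:2]#[CH:4]>>C=C[C@@H:6]1[N:7](C)[O:8][C:2](C)=[CH:4]1`

`C/[N+:7]([O-:8])=[CH:6]/C1CC1.C[C:2]#[CH:4]>>C[N:7]1[O:8][C:2](C)=[CH:4][C@H:6]1C1CC1`

Each of the two reactions drawn here, read from left to right, is a 1,3-dipolar cycloaddition of a nitrone to an alkyne.

The single change between the two structures is the group on C6: a vinyl group in the vinyl member, a cyclopropyl ring in the cyclopropyl member. The rest of the drawing is shared. In each nitrone, C6 carries one hydrogen and is double-bonded to the positively charged N7, and N7 also holds a methyl group and the negatively charged O8. The partner in both members is propyne, with its triple bond between C2, which bears a methyl group, and C4, which bears a hydrogen.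

Two bonds form, C6-C4 and O8-C2, and no bond breaks outright in the drawing. C6-N7 drops to a single bond, and C4-C2 drops to a double bond. The changed group is attached directly to C6, an atom that gains a new bond. The vinyl double bond and the cyclopropyl ring come through as drawn. Each product is a five-membered ring in which N7 and O8 are neighbours, with a methyl group on N7, a methyl group on C2, a double bond between C2 and C4, and a stereocentre at C6.

Two barriers that lie 1.0 kcal/mol or less apart count as too close to call; each structure is optimised at B3LYP-D3(BJ)/def2-SVP, and the harmonic frequencies are computed on it at the same level; the barriers are given at B3LYP-D3(BJ)/def2-SVP, in the gas phase, all of them; the two barriers have the same kind of zero: the separated molecules; a zero-point-corrected energy holds the electronic energy and the zero-point energy of the harmonic vibrations.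

The vinyl member comes to a barrier of 11.7 kcal/mol in electronic energy, the cyclopropyl member to one of 9.5 kcal/mol; between the two lies a gap of 2.2 kcal/mol, the cyclopropyl member being the lower.

For the vinyl member the barrier in the zero-point-corrected energy is 12.7 kcal/mol, for the cyclopropyl member it is 10.7 kcal/mol; the cyclopropyl member's is the lower by 2.0 kcal/mol.

The vinyl member's barrier moves by +1.0 kcal/mol from electronic energy to the zero-point-corrected energy, the cyclopropyl member's by +1.2 kcal/mol; with its sign, as the cyclopropyl member's barrier less the vinyl member's, the gap reads -2.2 kcal/mol and then -2.0 kcal/mol: a move of 0.2 kcal/mol.

Across 266 counted pairs of 274 reactions in this class, by size, the median move is 1.2 kcal/mol for a barrier and 0.1 kcal/mol for a gap, and eight gaps of ten move by 0.3 kcal/mol or less; 183 of the pairs have a gap that is called in electronic energy: in the zero-point-corrected energy the order is kept in 178 of these, turned round in none and too close to call in 5; the count takes in this pair too.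

Should a further pair of this class come up, what the gap is in electronic energy serves as the estimate in the zero-point-corrected energy, and eight of ten stay within 0.3 kcal/mol of that; against a gap's 0.1 kcal/mol, a barrier's own median move is 1.2 kcal/mol: twice as much or more; what is counted is what the change of the kind of energy does to a pair's gap, not the error of the harmonic treatment.

Worked on this pair: a move of 0.2 kcal/mol, within the allowance of 0.3 kcal/mol; the pair's order holds: the cyclopropyl member has the lower barrier in electronic energy and in the zero-point-corrected energy.

How often such an estimate holds was counted on some computed cases of the class; for further cases it may hold less often.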